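`O=[C:1]=[C:5](Cl)Cl.CCC[C:7]#[C:4]C`

What stays the same in both reactions: the ketene `O=C=C(Cl)Cl`, the methyl group on C4 of the alkyne, and the two bonds that have to form. The propyl case as drawn: `O=[C:1]=[C:5](Cl)Cl.CCC[C:7]#[C:4]C>>CCC[C:7]1=[C:4](C)[C:5](Cl)(Cl)[C:1]1=O`. C1 is the central ketene carbon, the one bearing oxygen, and C5 is the carbon with the two chlorines. The alkyne carbons are C4 and C7. C5-C4 forms, C1-C7 forms, C4-C7 drops to a double bond, and C5-C1 drops to a single bond. Each product is a four-membered ring that keeps the carbonyl and has both chlorines on the neighbouring carbon.

One thing changes: the group on C7. The propyl member starts from `CCC[C:7]#[C:4]C`, the 3-furyl member from `C[C:4]#[C:7]c1ccoc1`. The change sits directly on C7, an atom that gains a bond, and right next to C4, the atom that gains the other one.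

Open points for later me. How high is the barrier in each member, and how far apart are the two? Does C1-C7, the bond at the changed atom, look different between the two transition states? Does C5-C4, one atom away from the group, look different? Where does each reaction end up?

Convention for everything below: unless something else is named, barriers are counted from the separated molecules and given in electronic energy, in the gas phase, at ωB97M-V/def2-TZVP//B3LYP-D3(BJ)/def2-SVP. On the barrier itself, going from the 3-furyl member to the propyl member lowers the barrier in electronic energy above the separated molecules at ωB97M-V/def2-TZVP//B3LYP-D3(BJ)/def2-SVP in the gas phase by 2.7 kcal/mol, from 14.6 kcal/mol to 11.9 kcal/mol.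

Now the two transition states, one at a time. One scale for every remark on how far a bond has come: bond orders are Wiberg bond orders in the IAO basis, at B3LYP-D3(BJ)/def2-SVP. Start at C7, the atom carrying the group, and read C1-C7 beside its partner bond C5-C4. In the optimised propyl structure, C1-C7 at the transition state of the propyl member, 1.73 Å, is shorter than C5-C4, 2.81 Å. Turning to the 3-furyl structure, C1-C7 at the transition state of the 3-furyl member, 1.72 Å, is shorter than C5-C4, 2.78 Å.

Which of the two new bonds has come further in each member? C1-C7 is further along than C5-C4 at the transition state of the propyl member. Then the other member: at the transition state of the 3-furyl member, C5-C4 is less advanced than C1-C7. Set side by side, the two members are about the same in the C5-C4 distance, the C1-C7 distance, the share of its change in bond order that C5-C4 has made and the share of its change in bond order that C1-C7 has made, all at the transition state. Along the path, the transition state is early in both members.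

Where does each reaction end, once the ring is closed? The reaction energy in electronic energy between the separate, relaxed molecules of the two sides at ωB97M-V/def2-TZVP//B3LYP-D3(BJ)/def2-SVP in the gas phase for the 3-furyl member, -59.5 kcal/mol, and that for the propyl member, -59.1 kcal/mol, are about the same.

Back to the barriers for a final look: the barrier in electronic energy above the separated molecules at B3LYP-D3(BJ)/def2-SVP in the gas phase for the 3-furyl member, 8.2 kcal/mol, is higher than that for the propyl member, 5.7 kcal/mol.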